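`O=c1o[cH:7][c:6](C(F)(F)F)[cH:1][cH:8]1.c1csc([C:3]#[CH:5])c1>>O=C1O[C@H:7]2[C:6](C(F)(F)F)=[CH:1][C@@H:8]1[C:3](c1cccs1)=[CH:5]2`

`O=c1o[cH:7][c:6](F)[cH:1][cH:8]1.c1csc([C:3]#[CH:5])c1>>O=C1O[C@@H:7]2[C:6](F)=[CH:1][C@H:8]1[C:3](c1cccs1)=[CH:5]2`

The two reactions shown share their class: either one, taken from left to right as drawn, is a Diels-Alder reaction of a 2-pyrone with an alkyne.

Both the trifluoromethyl member and the fluoro member have the same alkyne on the left-hand side, with a thiophene ring on C3 and a hydrogen on C5. The other molecule on that side is in each case a pyrone, a six-membered ring of the ring oxygen, the carbonyl carbon and the four carbons C7, C6, C1 and C8. C7 is bonded to the ring oxygen and C8 to the carbonyl carbon. The right-hand side of each reaction is one bicyclic lactone. It has two bonds that the left-hand side has not: C8-C3 and C7-C5. These close a ring of six carbon atoms, C7, C6, C1, C8, C3 and C5, and the carbonyl carbon and the ring oxygen form a bridge between C8 and C7. No link between two atoms is gone; the remaining changes are in bond multiplicity. The triple bond C3-C5 is a double bond on the right-hand side. In the pyrone, drawn with alternating bonds, C6-C7 and C8-C1 are double and C1-C6 is single; on the right-hand side, C6-C7 and C8-C1 are single and C1-C6 is double. The one group changed is the group on C6: the trifluoromethyl member carries a trifluoromethyl group there, the fluoro member a fluorine atom. On the left-hand side, C6 stands next to C7, an end of a new bond, and C1 separates it from C8, the other pyrone atom that gains a new bond. On the right-hand side, the group is on C6, an end of the C1-C6 double bond and next to C7.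

Lower means more negative or less positive, and a lower member is named only where the two differ by more than 1.0 kcal/mol; one definition serves both members: right-hand side less left-hand side, taken between the separate, relaxed molecules of the two sides; only the medium changes; the reaction energies stay electronic and at B3LYP-D3(BJ)/def2-SVP; the same structures, those optimised in the gas phase, are used in both media.

The reaction energies in the gas phase are -39.0 kcal/mol (the trifluoromethyl member) and -41.2 kcal/mol (the fluoro member); the two differ by 2.2 kcal/mol, with the fluoro member the lower.

The trifluoromethyl member's reaction energy in a conductor-like polarizable continuum model of acetonitrile amounts to -37.9 kcal/mol, the fluoro member's to -39.7 kcal/mol: the fluoro member is lower in reaction energy by 1.8 kcal/mol.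

Run the fluoro member's reaction forwards and the trifluoromethyl member's backwards, on paper: the energy of that exchange is the fluoro member's reaction energy less the trifluoromethyl member's.

Putting the conductor-like model of acetonitrile in place of the gas phase shifts the trifluoromethyl member's reaction energy by +1.1 kcal/mol and the fluoro member's by +1.5 kcal/mol; the difference reads -2.2 kcal/mol in the gas phase and -1.8 kcal/mol in the conductor-like model of acetonitrile and so changes by 0.4 kcal/mol.

The count for this class covers 533 pairs built from 315 reactions: signs aside, the median is 2.0 kcal/mol for a reaction energy's shift and 0.5 kcal/mol for a difference's change, and 0.9 kcal/mol bounds the change in eight pairs out of ten; for the 414 pairs that can be ranked in the gas phase, the ranking in the conductor-like model of acetonitrile is the same in 383, reversed in none and too close to call in 31; this pair is part of that count.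

Given a further pair from this class, take the difference in the conductor-like model of acetonitrile to be its value in the gas phase: within 0.9 kcal/mol of that value eight times out of ten; the ranking is kept in 383 of 414 ranked pairs; for a single reaction energy the median shift is 2.0 kcal/mol, two times the difference's 0.5 kcal/mol or more; the accuracy of the continuum model is not what these counts test.

Carried over unchanged, this pair's difference would be off by 0.4 kcal/mol, within the 0.9 kcal/mol allowed; the ranking is the same both times: the fluoro member lies lower in the gas phase and in the conductor-like model of acetonitrile.

How often such an estimate holds was counted on some computed cases of the class; for further cases it may hold less often.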